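What does it cost this radical carbon to bond to the alkene in its own side chain? We put the step on the board: `O=C(Nc1c[c:8]c(cn1)N(C(=O)c1ccc(cc1)OC)C[CH:7]=[CH2:1])c1ccco1>>n1cc2[c:8]([C@H:7]([CH2:1])CN2C(c2ccc(OC)cc2)=O)cc1NC(c1occc1)=O`. In kind, the step is an attack of an aryl radical on an allyl group that makes a five-membered ring.

Let us read the drawing slowly. C8 is the pyridine carbon that carries the unpaired electron in the reactant, and it bears no hydrogen. Its neighbour in the ring holds the amide nitrogen, and that nitrogen carries two groups: a benzoyl group with a methoxy substituent, and the allyl chain. C7 is the inner alkene carbon of that chain, and C1 is its terminal methylene. A furan amide stands on the pyridine too, on the carbon next to the ring nitrogen.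

One bond forms here, C7-C8. C1-C7 falls to a single bond, and in the product the unpaired electron sits on C1.

So we have two questions about geometry. How far apart are C7 and C8 at the transition state? And how much has C1-C7 stretched there? The drawn double bond has a C1-C7 separation of 1.32 Å in the path's first minimum. The computed saddle geometry has a C7-C8 distance of 2.29 Å at the transition state and a C1-C7 distance of 1.35 Å at the saddle. The new ring carries C7-C8 of length 1.52 Å at the path's end, beside C1-C7 measuring 1.48 Å at the product end of the path.

Now we come to the energies. For these, the measure is gas-phase free energy (low modes treated after Grimme, 298 K, 1 atm), from the reactant-side minimum. Behind the coordinates and energies stands OrbMol v2, which is a neural network potential. How high is the climb to that saddle geometry? This step has a barrier of 3.0 kcal/mol. And what is the balance between the two sides? Here we write down a -32.7 kcal/mol reaction energy between the path's two minima. One initial conformer lies behind the barrier. The potential was fitted to ωB97M-V in def2-TZVPD.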